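`C[C:7](=[CH:8]N/[C:4](N)=[CH:9]\C)[CH3:5]`

Six atoms carry the whole change, and at the saddle point they form a ring of six: H5, C5, C7, C8, C4 and C9. What has to be known before any number is asked for? The bonds themselves. In the reactant `C[C:7](=[CH:8]N/[C:4](N)=[CH:9]\C)[CH3:5]` the hydrogen H5 sits on the methyl carbon C5. C7 and C8 share a double bond, a nitrogen links C8 to C4, and C4 and C9 share the second double bond. In the product `C[C:7]([CH:8]1N[C:4]1(N)[CH2:9]C)=[CH2:5]` the hydrogen stands on C9. Read bond by bond: C5-H5 breaks, C9-H5 forms, and C4-C8 forms, so C8, the nitrogen and C4 now make a ring of three atoms. C5-C7 rises to a double bond. C7-C8 drops to a single bond, and C4-C9 drops to a single bond as well.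

Which convention do the energies use? Here it is: unless something else is named, an energy here is an electronic energy at B3LYP-D3(BJ)/def2-SVP in the gas phase, and a barrier is counted from the minimum at the reactant end of the path. The saddle point and the minima on both sides were optimised at B3LYP-D3(BJ)/def2-SVP; each other level is a single point on those structures.

How high is the climb at the geometry's own level? The calculation finds a barrier in electronic energy above the minimum at the reactant end of the path at B3LYP-D3(BJ)/def2-SVP in the gas phase that comes to 71.6 kcal/mol. What does the same saddle point cost without the dispersion term in the level's name? There the result is a barrier in electronic energy above the minimum at the reactant end of the path at B3LYP/def2-SVP//B3LYP-D3(BJ)/def2-SVP in the gas phase that comes to 76.4 kcal/mol. And at the remaining level? It yields a barrier in electronic energy above the minimum at the reactant end of the path at M06-2X/def2-TZVP//B3LYP-D3(BJ)/def2-SVP in the gas phase that comes to 74.3 kcal/mol.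

Where does the product end of the path lie? At the geometry's own level one has a reaction energy in electronic energy between the minima at the two ends of the path at B3LYP-D3(BJ)/def2-SVP in the gas phase that comes to 24.4 kcal/mol. The second level returns a reaction energy in electronic energy between the minima at the two ends of the path at B3LYP/def2-SVP//B3LYP-D3(BJ)/def2-SVP in the gas phase that comes to 27.1 kcal/mol. The third level has a reaction energy in electronic energy between the minima at the two ends of the path at M06-2X/def2-TZVP//B3LYP-D3(BJ)/def2-SVP in the gas phase that comes to 17.2 kcal/mol.

How large is each difference in the barrier against the geometry's own level, and which way does it go? For the second level, set against B3LYP-D3(BJ)/def2-SVP, B3LYP/def2-SVP//B3LYP-D3(BJ)/def2-SVP raises the barrier, counted from the minimum at the reactant end of the path, by 4.7 kcal/mol, both in electronic energy in the gas phase. For the third, set against B3LYP-D3(BJ)/def2-SVP, M06-2X/def2-TZVP//B3LYP-D3(BJ)/def2-SVP raises the barrier, counted from the minimum at the reactant end of the path, by 2.7 kcal/mol, both in electronic energy in the gas phase.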